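`CO[C-:2]([CH:1]=[CH2:4])[N+:3]#[C:7]C>>CO[C:2]1=[CH:1][CH2:4][C:7](C)=[N:3]1`

`CC(C)(C)[C-:2]([CH:1]=[CH2:4])[N+:3]#[C:7]C>>CC(C)(C)[C:2]1=[CH:1][CH2:4][C:7](C)=[N:3]1`

As drawn, from left to right, either reaction is a 1,5-electrocyclisation of a C-vinyl nitrile ylide.

One group separates the two structures: C2 bears a methoxy group in the methoxy member and a tert-butyl group in the tert-butyl member. Each reactant contains an open reacting chain of five atoms, C4, C1, C2, N3 and C7, with a methyl group on C7. C4 and C1 make up a vinyl group on C2, N3 carries the formal positive charge and is triple-bonded to C7, and C2 carries the formal negative charge. In both members one new bond forms, C7-C4, between the two ends of the chain, and no bond breaks. C1-C4 drops to a single bond, C2-C1 rises to a double bond, and the triple bond between N3 and C7 is drawn as a double bond in the product. The changed group sits on C2, which is neither end of the new bond and stands two bonds from each end, through C1 from C4 and through N3 from C7. Each product is a neutral five-membered ring of C2, C1, C4, C7 and N3, with a methylene at C4, a methyl group on C7 and the varied group on C2.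

No lower barrier is named where the two lie within 1.0 kcal/mol; no structure is optimised anew in the solvent model: the geometries are the gas-phase ones; the numbers compared are electronic energies at B3LYP-D3(BJ)/def2-SVP; either member's barrier starts from the reactant at its lowest located minimum. The methoxy member comes to a barrier of 10.1 kcal/mol in the gas phase, the tert-butyl member to one of 12.1 kcal/mol, a gap of 2.0 kcal/mol with the methoxy member as the lower. The barriers in a conductor-like polarizable continuum model of toluene are 10.0 kcal/mol for the methoxy member and 12.0 kcal/mol for the tert-butyl member: the methoxy member has the lower barrier, by 2.0 kcal/mol. The methoxy member's barrier moves by -0.1 kcal/mol from the gas phase to the conductor-like model of toluene, the tert-butyl member's by -0.1 kcal/mol: taken as the tert-butyl member's barrier less the methoxy member's, the gap is +2.0 kcal/mol before the change and after, the same to the tenth. With 117 pairs of 104 reactions of this class counted, by size, the median move is 0.2 kcal/mol for a barrier and 0.1 kcal/mol for a gap, and eight gaps of ten move by 0.3 kcal/mol or less; 58 of the pairs have a gap that is called in the gas phase: in the conductor-like model of toluene the order is kept in 54 of these, turned round in none and too close to call in 4; this pair is among those counted. Where a further pair of the class comes in, the gap in the conductor-like model of toluene is estimated as the gap in the gas phase, plus or minus 0.3 kcal/mol in eight cases of ten; the barriers themselves move at least twice as far: 0.2 kcal/mol in the median against 0.1 kcal/mol; the 0.3 kcal/mol comes from the spread of the gaps' moves and says nothing of the error of the continuum model. Worked on this pair: a move of 0.0 kcal/mol, within the allowance of 0.3 kcal/mol; the methoxy member has the lower barrier in the gas phase and in the conductor-like model of toluene alike: the order holds.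

How often such an estimate holds was counted on some computed cases of the class; for further cases it may hold less often.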